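The question is how the reaction `[CH:7]#[N+:2][CH2-:9].C1C[CH:3]=[CH:4]O1>>C1C[C@@H:3]2[CH:7]=[N:2][CH2:9][C@@H:4]2O1` runs along its path, from the reactant end to the product end.

At the reactant end stand two partners with their drawn bonds intact. The first, `[CH:7]#[N+:2][CH2-:9]`, is a chain of three heavy atoms: C7 carries one hydrogen and a triple bond to N2, N2 bears the formal positive charge, and C9 is a methylene end with the formal negative charge. The second, `[CH:3]1=[CH:4]OCC1`, is a five-membered ring of four carbons and one oxygen. C3 and C4 are joined by its double bond, C4 is bonded to the ring oxygen, and C3 to a ring methylene group. The step drawn here, read from left to right, is a 1,3-dipolar cycloaddition of a nitrile ylide to an alkene.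

Comparing the two sides of the arrow, two bonds form: C7-C3 and C9-C4. C3-C4 drops to a single bond. In the drawn product, C7 carries a double bond to N2, and C9 stands between N2 and C4 as a methylene group. The product `[CH:7]1=[N:2][CH2:9][C@@H:4]2OCC[C@H:3]12` holds two five-membered rings that share one bond. That shared bond is C3-C4, and the new ring runs through C3, C7, N2, C9 and C4.

To follow the path, energies and bond orders are needed. Unless the sentence names something else, read every energy as electronic energy at B3LYP-D3(BJ)/def2-SVP in the gas phase and every barrier as measured from the complex of the two partners. Charges are IAO charges and bond orders are Wiberg bond orders in the IAO basis.

Where does the transition state lie? The transition state comes at 31% of the stretch of the path in which the bonds change. The atoms to watch there are C7 and C3 on one side and C9 and C4 on the other: once 31% of the stretch of the path in which the bonds change lies behind, the electronic energy at B3LYP-D3(BJ)/def2-SVP in the gas phase has come to 13.1 kcal/mol above the complex of the two partners; C7-C3 measures 2.42 Å (bond order 0.25), C9-C4 measures 2.42 Å (0.25). The climb to this saddle point comes out as a barrier of 13.1 kcal/mol at B3LYP-D3(BJ)/def2-SVP in the gas phase, in electronic energy, above the complex of the two partners. Beside it the calculation gives a barrier of 14.3 kcal/mol at ωB97M-V/def2-TZVP//B3LYP-D3(BJ)/def2-SVP in the gas phase, in electronic energy, above the complex of the two partners.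

How far have the two forming bonds come at this point? The two forming bonds have made 26% of their change in bond order at the transition state, on average: by that measure (under 40% early, over 60% late) it is early; where it lies on the way, in per cent of the stretch, is another measure. Which of C9-C4 and C7-C3 has come further there? At the transition state, C9-C4 and C7-C3 are about equally far along.

Do C9-C4 and C7-C3 change together along the path, or one after the other? Along the path C9-C4 and C7-C3 change together. The path has a single stage. At what point is each of them half changed? C7-C3 is half changed at 49% of the stretch of the path in which the bonds change, and C9-C4 is half changed at 48% of that stretch.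

The same four atoms, C7, C3, C9 and C4, are the ones to read next: once 73% of the stretch of the path in which the bonds change lies behind, the electronic energy at B3LYP-D3(BJ)/def2-SVP in the gas phase has come to 19.0 kcal/mol below the complex of the two partners; C7-C3 measures 1.97 Å (bond order 0.78), C9-C4 measures 1.97 Å (0.78).

The point at 73% of that stretch is not the path's end: its energy stands 46.1 kcal/mol above the minimum at the product end of the path. The step comes out with a -65.1 kcal/mol reaction energy at B3LYP-D3(BJ)/def2-SVP in the gas phase, in electronic energy, between the minima at the two ends of the path. On the same geometries the more reliable ωB97M-V/def2-TZVP gives this step a reaction energy of -73.1 kcal/mol.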